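Seeing `c1ccc([N+:6](=[CH2:7])[O-:9])cc1.C[C:8]#[C:2]CC#N>>C[C:8]1=[C:2](CC#N)[CH2:7][N:6](c2ccccc2)[O:9]1`, the forecaster thought of a new ring closing across the triple bond. As drawn, from left to right, this step is a 1,3-dipolar cycloaddition of a nitrone to an alkyne. Partner A is `[CH2:7]=[N+:6]([O-:9])c1ccccc1`, which bears N6, C7 and O9, and partner B is `C[C:8]#[C:2]CC#N`, which bears C2 and C8.

In partner A, N6 carries the phenyl ring and a formal positive charge, O9 carries a formal negative charge, and C7 is a methylene end joined to N6 by a double bond. In partner B, C8 bears a methyl group, C2 bears a cyanomethyl group, and the two are joined by a triple bond. C7-C2 and O9-C8 are the two new bonds, so a five-membered ring closes through O9, N6, C7, C2 and C8. C7-N6 drops to a single bond, and C2 and C8 remain joined by a double bond inside the ring.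

The forecaster reasoned that a cyano group one carbon away from the triple bond could act only inductively. It reasoned that the triple bond would stay essentially unpolarized. Alkynes were expected to react more slowly than the corresponding alkenes because the cylindrical pi system would have to distort. The forecaster judged that an internal alkyne of this kind should face a higher barrier than a terminal or activated one. The forecaster pictured both forming bonds as partly made at the transition state, with the carbon-carbon distance slightly the shorter. It mistook C7 for the stronger nucleophilic end toward this alkyne, though in a nitrone the nucleophilic end is the oxygen, and reasoned that the oxygen bond would form late. The forecaster expected an early transition state, since the step should be substantially exothermic.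

Now the calculation. Here the level is ωB97X-D/def2-TZVP//B3LYP-D3(BJ)/def2-SVP in the gas phase, energies are told in electronic energy and a barrier is measured from the separated molecules, save where something else is named. The path runs in one stage. How high is the saddle point above the two molecules? The barrier in electronic energy above the separated molecules in the gas phase, always with the saddle point and the minima on both sides as optimised at B3LYP-D3(BJ)/def2-SVP, comes to 3.8 kcal/mol at B3LYP-D3(BJ)/def2-SVP, 3.6 kcal/mol at B3LYP-D3(BJ)/6-31G(d), 11.0 kcal/mol at M06-2X/def2-TZVP, 10.5 kcal/mol at ωB97X-D/6-311+G(d,p) and 12.0 kcal/mol at ωB97X-D/def2-TZVP. The blind forecast of 17.5 kcal/mol for the barrier in electronic energy above the separated molecules at ωB97X-D/def2-TZVP//B3LYP-D3(BJ)/def2-SVP in the gas phase came out 5.5 kcal/mol too high.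

The energy spent on deforming the partners can be set against what they gain from each other. On the cost side, the electronic distortion energy of partner A at B3LYP-D3(BJ)/def2-SVP in the gas phase, 10.5 kcal/mol, is smaller than that of partner B, 11.8 kcal/mol. The other term is an electronic interaction energy of -18.5 kcal/mol between the two distorted partners at the transition state at B3LYP-D3(BJ)/def2-SVP in the gas phase. Among the frontier orbitals, the gap from the HOMO of partner B to the LUMO of partner A at B3LYP-D3(BJ)/def2-SVP, 5.9 eV, is smaller than the gap from the HOMO of partner A to the LUMO of partner B at B3LYP-D3(BJ)/def2-SVP, 6.5 eV. For the step as a whole, the calculation has a reaction energy that comes to -54.0 kcal/mol between the separate, relaxed molecules of the two sides, in electronic energy at ωB97X-D/def2-TZVP//B3LYP-D3(BJ)/def2-SVP in the gas phase.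

Next come the two forming bonds at the saddle point. The optimised structure has C7-C2 measuring 2.18 Å at the transition state. The forecast of 2.25 Å for C7-C2 came out 0.07 Å too long, which counts as a hit. The oxygen end of the new ring shows O9-C8 measuring 2.18 Å. The forecast of 2.35 Å for O9-C8 came out 0.17 Å too long.

Bond orders are Wiberg bond orders in the IAO basis and charges are IAO charges, at B3LYP-D3(BJ)/def2-SVP. How far have the bonds come at this point? The two forming bonds show C7-C2 with a bond order of 0.34 at the transition state and O9-C8 with a bond order of 0.28. The bonds present in the partners show C7-N6 with a bond order of 1.38, C2-C8 with a bond order of 2.43 and N6-O9 with a bond order of 1.22. C7-C2 stands at 34% of its change in bond order, and O9-C8 stands at 26% of its change in bond order. On average the two forming bonds stand at 30% of their change in bond order. The blind forecast that the transition state would be early holds: this is an early transition state.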